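Which bonds change in the step `Fc1ccccc1[C:6]1=[CH:8][C@@H:7]([SiH3:1])[CH:9]=[CH:2]1>>Fc1ccccc1[C:6]1=[CH:2][C@H:9]([SiH3:1])[CH:7]=[CH:8]1`, and how high is its barrier? Si1-C9 forms and Si1-C7 breaks: these are the only two bonds made and broken. Silicon therefore leaves one ring carbon for its neighbour, and everything else that changes lies in the ring.

The reactant is a cyclopentadiene: C6, C8, C7, C9 and C2 make up a five-membered ring, with C6-C8 and C9-C2 drawn as double bonds. C7 is the one saturated ring carbon. It carries the silyl group and a hydrogen, and C8 and C9 are its two ring neighbours. C6 carries the ortho-fluorophenyl group.

The drawn product has silicon on C9, the neighbour joined to C2. C9 now holds silicon, a hydrogen and two ring carbons, so C9-C2 drops to a single bond. C7 has lost silicon and takes up a double bond in the ring, so C7-C8 rises to a double bond. C8 can keep only one double bond, so C6-C8 drops to a single bond, and C2-C6 rises to a double bond. Read along the chain C7, C8, C6, C2, C9, the four ring bonds alternate between gain and loss. The hydrogens on C7 and C9 stay where they are, and the fluorophenyl group stays on C6.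

The product is again a cyclopentadiene with one saturated ring carbon, now C9, and C6 is again separated from that carbon by one ring carbon. Without labels, `Fc1ccccc1C1=C[C@@H]([SiH3])C=C1` and `Fc1ccccc1C1=C[C@H]([SiH3])C=C1` share their connectivity and differ only in the handedness at the carbon bearing silicon, so the two are mirror images. The step is a sigmatropic shift of the silyl group around the ring, and the height of its barrier is the question that remains.

Each number in a solvent rests on single points at the gas-phase geometries, in electronic energy at B3LYP-D3(BJ)/def2-SVP, and is set against the gas phase; the barrier is counted from the minimum at the reactant end of the path; up to 0.5 kcal/mol counts as about the same. For this shift, the calculation gives a barrier of 14.1 kcal/mol in the gas phase. The saddle point lies between the structure with silicon on C7 and the structure with silicon on C9. For acetonitrile, the conductor-like model lowers the barrier by 0.3 kcal/mol; SMD lowers it by 0.3 kcal/mol: both count as about the same as in the gas phase. For toluene, the conductor-like model lowers the barrier by 0.2 kcal/mol; SMD leaves it unchanged to the tenth of a kcal/mol: both count as about the same as in the gas phase. In the conductor-like model the barrier comes out about the same in acetonitrile and in toluene: 0.1 kcal/mol apart. By charge is meant the IAO charge. The labelled atoms are the silicon Si1 and the ring carbons C2, C6, C7, C8 and C9; at them Si1-C9 forms, Si1-C7 breaks, C7-C8 rises to a double bond, C2-C6 rises to a double bond, C9-C2 drops to a single bond and C6-C8 drops to a single bond. At the transition state the labelled atoms bear about as much charge, signs aside, as at the reactant end of the path. Take 100 steps computed alike whose labelled atoms bear about as much charge, signs aside, at the transition state: acetonitrile in the conductor-like model lowers the barrier in 48 of them, leaves it about the same in 35 and raises it in 17; this step is among the 35 with about the same barrier; in SMD acetonitrile leaves this step's barrier about the same.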